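Of the two new bonds that close this ring, does one run ahead of the other at the transition state? The reaction as drawn is `C[C:8]1=[N+:5]([O-:9])CCC1.C[C:7]([N+](=O)[O-])=[CH2:4]>>C[C@:8]12CCC[N:5]1[O:9][CH2:4][C@:7]2(C)[N+](=O)[O-]`. As drawn, from left to right, this step is a 1,3-dipolar cycloaddition of a nitrone to an alkene. Partner A is `C[C:8]1=[N+:5]([O-:9])CCC1`, which bears N5, C8 and O9, and partner B is `[CH2:4]=[C:7](C)[N+](=O)[O-]`, which bears C4 and C7.

The ring of partner A holds five atoms. C8 bears a methyl group and is double-bonded to N5, and N5 bears O9, with a formal positive charge on N5 and a formal negative charge on O9. In partner B, C7 bears a methyl group and the nitro group and is double-bonded to the methylene end C4. Two bonds form, C8-C7 and O9-C4, and a new ring closes through N5. C8-N5 drops to a single bond, and C7-C4 drops to a single bond. C8-C7 joins two carbons that each carry a methyl group, whereas O9-C4 joins the oxygen to a methylene end. Several things are open. Does the path pass through an intermediate? Which partner gives electrons? What does it cost to bend each partner into shape?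

The path followed here has the exo transition state. The path runs in one stage, and the saddle point shows a single imaginary frequency of 347i cm-1. The optimised structure has C8-C7 at 2.49 Å and O9-C4 at 1.71 Å at the transition state. At the other end stand C8-C7 at 1.60 Å at the product end of the path and O9-C4 at 1.43 Å.

For the bonds and atoms that follow, charges are IAO charges and bond orders are Wiberg bond orders in the IAO basis, at B3LYP-D3(BJ)/def2-SVP. How far has each bond come? The forming bonds show a bond order of 0.24 for C8-C7 at the transition state and a bond order of 0.62 for O9-C4. The drawn double bonds show a bond order of 1.38 for C8-N5 and a bond order of 1.27 for C7-C4. C8-C7 has made 26% of its change in bond order, and O9-C4 has made 63% of its change in bond order. In sequence, along the path C8-C7 lags behind O9-C4. On average the two forming bonds stand at 45% of their change in bond order at the transition state, and the transition state is central.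

Turning to the electrons, partner A has given up 0.24 e of charge at the transition state, and partner B has taken up 0.24 e of charge at the transition state. Between the frontier orbitals of the two partners, the gap from the HOMO of partner A to the LUMO of partner B at B3LYP-D3(BJ)/def2-SVP, 3.0 eV, is smaller than the gap from the HOMO of partner B to the LUMO of partner A at B3LYP-D3(BJ)/def2-SVP, 7.8 eV.

For the energies, unless something else is named, barriers are counted from the complex of the two partners and given in free energy (harmonic, 1 M), in the gas phase, at PBE0-D3(BJ)/def2-SVP//B3LYP-D3(BJ)/def2-SVP. In the calculation, the electronic distortion energy of partner B at B3LYP-D3(BJ)/def2-SVP in the gas phase, 18.9 kcal/mol, is larger than that of partner A, 15.7 kcal/mol. On the computed surface, the 15.7 kcal/mol of electronic energy to distort partner A, the 18.9 kcal/mol of electronic energy to distort partner B and the electronic interaction energy of -31.5 kcal/mol between them add up to the barrier of 3.1 kcal/mol in electronic energy above the separated molecules at B3LYP-D3(BJ)/def2-SVP in the gas phase.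

How high is the step? The calculation gives a barrier of 15.4 kcal/mol at PBE0-D3(BJ)/def2-SVP//B3LYP-D3(BJ)/def2-SVP in the gas phase, in free energy (harmonic, 1 M), above the complex of the two partners. The step ends with a reaction energy of -9.0 kcal/mol at PBE0-D3(BJ)/def2-SVP//B3LYP-D3(BJ)/def2-SVP in the gas phase, in free energy (harmonic, 1 M), between the minima at the two ends of the path.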